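`CO[c:5]1[cH:6][cH:1]o[cH:2]1.CCC(=O)/[CH:9]=[CH:4]\C`

We have two bonds to make on the board, C1-C4 and C2-C9, in this step: `CO[c:5]1[cH:6][cH:1]o[cH:2]1.CCC(=O)/[CH:9]=[CH:4]\C>>CCC(=O)[C@H:9]1[C@H:2]2O[C@H:1]([CH:6]=[C:5]2OC)[C@H:4]1C`. As drawn, from left to right, this step is a Diels-Alder reaction. Let us read the labels with care. In the ring molecule, C5 carries the methoxy group, and C1 and C2 are the two carbons joined to the ring oxygen. In the open-chain molecule, C9 carries the propanoyl group and C4 carries the methyl group. Nothing on the board breaks outright. C4-C9 drops to a single bond. C1-C6 drops to a single bond, C5-C2 drops to a single bond, and C6-C5 rises to a double bond. In the product the ring oxygen bridges C1 and C2. At the transition state the reacting atoms form a ring of six atoms, and the arrangement we are looking at is exo, with the propanoyl carbonyl group s-cis to the reacting C4-C9 double bond.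

So what do we want to know? How high is the climb to that saddle point? From which zero do we count it? And how far does the number move when the same structures go to another level?

An energy needs a convention: unless the sentence names something else, read every energy as electronic energy at ωB97M-V/def2-TZVP on geometries from B3LYP-D3(BJ)/def2-SVP in the gas phase and every barrier as measured from the separated molecules. On that footing, the calculation gives a barrier of 19.7 kcal/mol at ωB97M-V/def2-TZVP//B3LYP-D3(BJ)/def2-SVP in the gas phase, in electronic energy, above the separated molecules.

The two partners also form a complex at the reactant end of the path, and that minimum is a second place to start. Starting there, the climb comes out as a barrier of 27.1 kcal/mol at ωB97M-V/def2-TZVP//B3LYP-D3(BJ)/def2-SVP in the gas phase, in electronic energy, above the complex of the two partners. How far apart do the two zeros lie? Counted from the complex of the two partners the barrier in electronic energy at B3LYP-D3(BJ)/def2-SVP in the gas phase is 9.8 kcal/mol higher than counted from the separated molecules. Keep basis-set superposition in mind: with a double-zeta basis, partners that sit close use each other's basis functions, so the complex and the saddle point both come out a few kcal/mol too low relative to the separated molecules.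

Now we keep the structures and turn to the level of theory. Level after level on the same structures (the saddle point and the minima on both sides, from B3LYP-D3(BJ)/def2-SVP), the barrier in electronic energy above the separated molecules in the gas phase reads 16.7 kcal/mol at B3LYP-D3(BJ)/def2-SVP, 13.1 kcal/mol at PBE0-D3(BJ)/def2-SVP, 15.5 kcal/mol at PBE0-D3(BJ)/def2-TZVP, 18.6 kcal/mol at ωB97X-D/def2-SVP and 19.7 kcal/mol at ωB97M-V/def2-TZVP. We measure each shift against the level that supplied the geometries. For one comparison, from B3LYP-D3(BJ)/def2-SVP to PBE0-D3(BJ)/def2-SVP//B3LYP-D3(BJ)/def2-SVP the barrier, counted from the separated molecules, falls by 3.6 kcal/mol; both barriers are in electronic energy in the gas phase. For a second, from B3LYP-D3(BJ)/def2-SVP to PBE0-D3(BJ)/def2-TZVP//B3LYP-D3(BJ)/def2-SVP the barrier, counted from the separated molecules, falls by 1.2 kcal/mol; both barriers are in electronic energy in the gas phase. For a third, from B3LYP-D3(BJ)/def2-SVP to ωB97X-D/def2-SVP//B3LYP-D3(BJ)/def2-SVP the barrier, counted from the separated molecules, rises by 1.9 kcal/mol; both barriers are in electronic energy in the gas phase.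

Where does the step lead us? The step has a reaction energy of 1.4 kcal/mol at B3LYP-D3(BJ)/def2-SVP in the gas phase, in electronic energy, between the minima at the two ends of the path. It has a reaction energy of -6.9 kcal/mol at ωB97M-V/def2-TZVP//B3LYP-D3(BJ)/def2-SVP in the gas phase, in electronic energy, between the minima at the two ends of the path.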